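Take two azides, `[N-:6]=[N+:1]=[N:4]c1ccc(F)cc1` and `C[N:4]=[N+:1]=[N-:6]`, and the same alkene, `[CH2:5]=[C:8](C)C`. The group on N4 is what differs: a 4-fluorophenyl group in one azide, a methyl group in the other. N4 is itself a reacting atom, and it bonds to C8, the alkene carbon that carries two methyl groups. At the other end of the azide, N6 bonds to C5, the methylene end of the alkene. Two bonds form, N4-C8 and N6-C5, and the products are the five-membered rings `CC1(C)CN=NN1c1ccc(F)cc1` and `CN1N=NCC1(C)C`.

From these structures the forecaster reasoned that the alkene would act as the electron-rich partner and the azide as the acceptor. It reasoned that the aryl ring would lower the acceptor level of the azide. It expected the para fluorine to push that level down a bit further. The forecaster expected the methyl group to raise that level. It thought the aryl ring would also spread the partial negative charge building on the azide fragment, which the methyl group could not do. Twisting of the ring beside the two methyl groups on C8 should trim that advantage and should leave it standing. The forecaster concluded that the 4-fluorophenyl member would have the lower barrier, and it guessed a size for the gap.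

Barriers are counted from the separated molecules; unless something else is named they are given in electronic energy, in the gas phase, at ωB97M-V/def2-TZVP//B3LYP-D3(BJ)/def2-SVP. On the ordering of the two members, the blind forecast that the 4-fluorophenyl member would have the lower barrier holds: the barrier in electronic energy above the separated molecules at ωB97M-V/def2-TZVP//B3LYP-D3(BJ)/def2-SVP in the gas phase for the 4-fluorophenyl member, 19.9 kcal/mol, is lower than that for the methyl member, 21.1 kcal/mol. The blind forecast of 2.5 kcal/mol for the gap by which the 4-fluorophenyl member would lie below the other, both barriers taken in electronic energy above the separated molecules at ωB97M-V/def2-TZVP//B3LYP-D3(BJ)/def2-SVP in the gas phase, came out 1.3 kcal/mol too large, which counts as a hit. In the calculation, the barrier in electronic energy above the separated molecules at ωB97M-V/def2-TZVP//B3LYP-D3(BJ)/def2-SVP in the gas phase of the 4-fluorophenyl member lies 1.2 kcal/mol below that of the methyl member.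

Now the transition states. The bond orders are of Wiberg's kind, in the IAO basis, at B3LYP-D3(BJ)/def2-SVP. With the group sitting on N4, the bond to ask about is N4-C8, and then N6-C5. The two members are about the same in the mean share of their change in bond order that the two forming bonds have made, the share of its change in bond order that N4-C8 has made and the share of its change in bond order that N6-C5 has made, all at the transition state. The transition state is early in both members. On how evenly the bonds change, the synchronicity at the transition state of the 4-fluorophenyl member, 0.82, is smaller than that at the transition state of the methyl member, 0.88.

The step ends at the ring, and there the reaction energy in electronic energy between the separate, relaxed molecules of the two sides at ωB97M-V/def2-TZVP//B3LYP-D3(BJ)/def2-SVP in the gas phase for the methyl member, -31.1 kcal/mol, is lower than that for the 4-fluorophenyl member, -29.2 kcal/mol. Finally, for the barriers at the level of the geometries themselves, the barrier in electronic energy above the separated molecules at B3LYP-D3(BJ)/def2-SVP in the gas phase for the 4-fluorophenyl member, 13.4 kcal/mol, is lower than that for the methyl member, 14.8 kcal/mol.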